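The bonds to be made and broken, named by their atom labels, stand in the drawn reaction `CCC[C:5]([CH:9]=[CH2:1])=[CH2:7].N#C[C:2]#[C:3]C#N>>CCC[C:5]1=[CH:9][CH2:1][C:2](C#N)=[C:3](C#N)[CH2:7]1`. The step drawn here, read from left to right, is a Diels-Alder reaction with an alkyne as the dienophile. Two bonds have to be made, C1-C2 and C7-C3, and each joins a carbon of one molecule to a carbon of the other. No bond has to be broken outright; the remaining changes are changes of bond order in the same step. The diene, `[CH2:1]=[CH:9][C:5](=[CH2:7])CCC`, is a chain of four carbons running C1, C9, C5, C7, with the double bonds C1-C9 and C5-C7 joined through the single bond C9-C5. C1 and C7 are its two methylene ends. C9 bears one hydrogen. C5 bears the propyl group, an unbranched chain of three carbons, and no hydrogen, and this group is the one substituent of the diene. The alkyne, `N#C[C:2]#[C:3]C#N`, has the triple bond C2-C3, and each of these two carbons bears one cyano group and nothing else. C2 and C3 are alike as drawn. The diene ends C1 and C7 differ: C7 stands next to the substituted carbon C5, and C1 stands next to C9, which bears hydrogen. In the diene part, C1-C9 drops to a single bond, C5-C7 drops to a single bond and C9-C5 rises to a double bond. In the alkyne part, C2-C3 drops to a double bond. The propyl group and both cyano groups, with their carbon-nitrogen triple bonds, have no bond among those that change. The product, `CCC[C:5]1=[CH:9][CH2:1][C:2](C#N)=[C:3](C#N)[CH2:7]1`, holds a new ring of six carbons, closed by C1-C2 and C7-C3. C1 and C7 are now ring methylene groups, each standing between the double bonds C2-C3 and C9-C5. C2 and C3 each bear a cyano group on their double bond, C5 bears the propyl group and C9 bears its hydrogen. Both barriers count from the separated molecules, at B3LYP-D3(BJ)/def2-SVP, with geometries and harmonic frequencies of that level, as ideal gases at 298.15 K and 1 atm each; in this class two molecules meet at the saddle point. Added here are the changes in zero-point energy and thermal enthalpy and the entropy term, which is minus the temperature times the change in entropy. In electronic energy 8.7 kcal/mol, in free energy 20.7 kcal/mol: this reaction's correction comes to +12.0 kcal/mol. By itself the entropy term is +11.6 kcal/mol: two molecules that moved freely are one unit at the saddle point, and that motion is now vibration. 78 reactions of the class are counted: their median correction is +12.2 kcal/mol, and four of five run from +11.3 kcal/mol to +12.6 kcal/mol; here it lies inside that range. Adding 12.2 kcal/mol to the electronic barrier of each of these reactions gave the one in free energy to within 0.9 kcal/mol in at least four cases in five: the margin to keep. This reaction's own sum, 20.9 kcal/mol, misses the computed 20.7 kcal/mol by 0.2 kcal/mol: inside the margin.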